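`C[SiH:2](C)[O:7]/[C:6](C(F)(F)F)=[CH:8]\[C:9](C(F)F)=[O:4]>>C[SiH:2](C)[O:4]/[C:9](C(F)F)=[CH:8]\[C:6](C(F)(F)F)=[O:7]`

`COC[C:9](=[O:4])/[CH:8]=[C:6](/C(F)(F)F)[O:7][SiH:2](C)C>>COC/[C:9]([O:4][SiH:2](C)C)=[CH:8]/[C:6](C(F)(F)F)=[O:7]`

Read from left to right, both reactions drawn here are of one class: each is a 1,5-shift of a silyl group between the two oxygens of a silyl enol ether of a 1,3-dicarbonyl compound.

The one change between the two drawings is the group on C9: the difluoromethyl member carries a difluoromethyl group there, and the methoxymethyl member carries a methoxymethyl group. The rest of the skeleton is common to both. Each starting molecule is built on the chain C6, C8, C9. C6 bears a trifluoromethyl group and O7, and O7 bears the silicon, Si2, which also carries two methyl groups and a hydrogen. C6 is double-bonded to C8, a carbon with one hydrogen. C8 is joined to C9, the carbonyl carbon, whose oxygen is O4. In both reactions the silicon changes oxygens: O4-Si2 forms and O7-Si2 breaks. The drawn bonds of the chain change as well: C9-C8 rises to a double bond, C6-O7 rises to a double bond, O4-C9 drops to a single bond and C8-C6 drops to a single bond. The varied group sits on C9, which keeps its three neighbours throughout and stands next to O4, the oxygen that takes up Si2. Each product carries the silicon on O4, and C9, still bearing the varied group, is now part of the carbon-carbon double bond. C6 has become a ketone carbon, with O7 as its oxygen and the trifluoromethyl group still attached.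

The geometries come from the gas phase for both media; the numbers compared are electronic energies at B3LYP-D3(BJ)/def2-SVP; a barrier means, for both members, the height above the reactant at its lowest located minimum; no lower barrier is named where the two lie within 1.0 kcal/mol.

The barriers in the gas phase are 11.0 kcal/mol for the difluoromethyl member and 9.5 kcal/mol for the methoxymethyl member, a gap of 1.5 kcal/mol with the methoxymethyl member as the lower.

The difluoromethyl member's barrier stands at 10.9 kcal/mol and the methoxymethyl member's at 9.3 kcal/mol in a conductor-like polarizable continuum model of toluene: the two lie 1.6 kcal/mol apart, and the methoxymethyl member has the lower barrier.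

Going from the gas phase to the conductor-like model of toluene, the barrier of the difluoromethyl member moves by -0.1 kcal/mol, that of the methoxymethyl member by -0.2 kcal/mol; taken as the methoxymethyl member's barrier less the difluoromethyl member's, the gap is -1.5 kcal/mol in the gas phase and -1.6 kcal/mol in the conductor-like model of toluene, a move of 0.1 kcal/mol.

Over 42 counted pairs, made of 51 reactions of this class, the median size of a barrier's move is 0.5 kcal/mol, that of a gap's move 0.1 kcal/mol; 0.4 kcal/mol or less is the move of eight gaps in ten; the order that is called in the gas phase, in 16 pairs, stands in the conductor-like model of toluene in 14, is turned round in none and is too close to call in 2; this pair is among those counted.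

Should a further pair of this class come up, the estimate of the gap in the conductor-like model of toluene is the gap in the gas phase, to within 0.4 kcal/mol in eight cases of ten; a single barrier is another matter: its median move, 0.5 kcal/mol, is at least twice the gap's, 0.1 kcal/mol; what is counted is what the change of medium does to a pair's gap, not the error of the continuum model.

For this pair the gap's move is 0.1 kcal/mol: within the 0.4 kcal/mol that covers eight cases of ten; the methoxymethyl member has the lower barrier in the gas phase and in the conductor-like model of toluene alike: the order holds.

How often such an estimate holds was counted on some computed cases of the class; for further cases it may hold less often.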